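`C/[N:3]=[N+:9](\C)[N-:1]c1ccccc1.[CH:7]#[CH:8]>>C[N:3]1[N:9](C)[N:1](c2ccccc2)[CH:8]=[CH:7]1`

`C/[N:3]=[N+:9](\C)[N-:1]C.[CH:7]#[CH:8]>>C[N:3]1[N:9](C)[N:1](C)[CH:8]=[CH:7]1`

The two reactions shown share their class: either one, taken from left to right as drawn, is a 1,3-dipolar cycloaddition of an azimine to an alkyne.

The one change between the two structures is the group on N1: a phenyl group in the phenyl member, a methyl group in the methyl member. In both members the left-hand side holds two separate molecules. One is an open chain of three nitrogens, N3, N9 and N1, with a double bond N3-N9, a positive charge on N9 and a negative charge on N1; methyl groups stand on N3 and N9. The other is acetylene, with its triple bond C7-C8. The right-hand side holds one molecule, a ring of five atoms, N3, N9, N1, C8 and C7, with no formal charges. The ring has two bonds that the left-hand side lacks: N3-C7 forms and N1-C8 forms. N3-N9 drops to a single bond, and C7-C8 is a double bond on the right-hand side. No bond between two atoms is gone. The varied group stands directly on an atom whose bonds change, on both sides: on the left-hand side on N1, the negative end of the chain, and on the right-hand side on N1, the ring nitrogen bonded to C8.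

Both reaction energies are defined alike: the difference between the separate, relaxed molecules of the two sides, with the left-hand side subtracted; two reaction energies within 1.0 kcal/mol of each other are too close to call; otherwise the more negative one is named as the lower; the four reaction energies are electronic energies, computed for the gas phase; at neither level is a structure relaxed again: reactants and products stand as optimised at B3LYP-D3(BJ)/def2-SVP.

At B3LYP-D3(BJ)/def2-SVP the phenyl member shows a reaction energy of -67.5 kcal/mol, the methyl member one of -54.6 kcal/mol; the phenyl member's reaction energy is the lower of the two, by 12.9 kcal/mol.

The phenyl member has a reaction energy of -58.2 kcal/mol at B3LYP-D3(BJ)/def2-TZVP, the methyl member one of -47.1 kcal/mol: a difference of 11.1 kcal/mol, and the phenyl member lies lower.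

Subtracting the phenyl member's reaction energy from the methyl member's gives the energy of a formal exchange: the methyl member's reaction forwards, the phenyl member's backwards.

Between B3LYP-D3(BJ)/def2-SVP and B3LYP-D3(BJ)/def2-TZVP the shifts in reaction energy are +9.3 kcal/mol for the phenyl member, +7.5 kcal/mol for the methyl member; with its sign, the difference is +12.9 kcal/mol before and +11.1 kcal/mol after the change, 1.8 kcal/mol apart.

The count for this class covers 570 pairs built from 377 reactions: 1.1 kcal/mol is the median size of a difference's change, 9.5 kcal/mol that of a reaction energy's shift; in eight pairs out of ten the change is 1.8 kcal/mol or less; of 447 pairs with a lower member at B3LYP-D3(BJ)/def2-SVP, that member is still the lower at B3LYP-D3(BJ)/def2-TZVP in 411, the other one in none, and the call is too close in 36; that count includes this pair.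

For one more pair from the class, take the difference as it stands at B3LYP-D3(BJ)/def2-SVP and use that value at B3LYP-D3(BJ)/def2-TZVP: eight pairs out of ten stay within 1.8 kcal/mol; in 411 of the 447 ranked pairs the lower member stays the same; for a single reaction energy the median shift is 9.5 kcal/mol, two times the difference's 1.1 kcal/mol or more; the 1.8 kcal/mol reflects how the differences scatter, not how accurate either level is.

Held against that rule, this pair's difference changes by 1.8 kcal/mol, within the rule's 1.8 kcal/mol; the phenyl member stays the lower member, at B3LYP-D3(BJ)/def2-SVP and at B3LYP-D3(BJ)/def2-TZVP.

How often such an estimate holds was counted on some computed cases of the class; for further cases it may hold less often.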